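`C=[C:7](C/[C:5](N)=[CH:3]/N)[OH:1]`

C7-C5, C3-O1 and C7-O1 are the bonds to be made and broken in the reaction as drawn, `C=[C:7](C/[C:5](N)=[CH:3]/N)[OH:1]>>C=[C:7]1C[C:5]1(N)[CH:3](N)[OH:1]`. In this step a carbon-carbon bond forms, a carbon-oxygen bond forms, a carbon-oxygen bond breaks and a carbon-carbon double bond becomes a single bond; the steps of its class, steps that start from one molecule, taken from a public data set and computed anew, all share this pattern of bonds between the same elements. The class takes in which changing bonds share an atom and leaves out all else in a structure; in size the members go up to 10 non-hydrogen atoms. Of the three bonds named, C7-C5 and C3-O1 form and C7-O1 breaks, while C5-C3 drops to a single bond. The reactant is an open chain of five carbon atoms with a terminal methylene group at one end. That methylene group is double-bonded to C7, which also bears the hydroxyl oxygen O1 and a single bond to a second methylene group in the chain. This second methylene group links C7 to C5. C5 bears an amino group and is double-bonded to C3, the other end of the chain, and C3 bears an amino group and one hydrogen. New in the product is a ring of three carbon atoms, closed by the C7-C5 bond across the methylene link. On this ring C7 bears the exocyclic methylene group, and C5 bears its amino group and C3 as a side chain. C3 now bears O1 as a hydroxyl group, together with its amino group and its hydrogen. On geometries from B3LYP-D3(BJ)/def2-SVP throughout: electronic energies in the gas phase, with barriers from the minimum at the reactant end of the path. The barrier of this step: 80.9 kcal/mol at B3LYP/def2-SVP; 80.2 kcal/mol at B3LYP-D3(BJ)/def2-SVP; the move, -0.7 kcal/mol. Its class, 125 steps computed alike, has a median of -0.6 kcal/mol for that change, with eight of ten from -1.5 kcal/mol to +0.1 kcal/mol: this step lies inside that span. The class's median move, -0.6 kcal/mol, is smaller than the allowance, so it is the allowance that counts; take the barrier at B3LYP/def2-SVP of a next step computed alike and add the median of its class; the barrier at B3LYP-D3(BJ)/def2-SVP should lie within 0.9 kcal/mol of that: eight of ten or more of the counted steps lay inside. This step's own barriers, 80.9 kcal/mol at B3LYP/def2-SVP and 80.2 kcal/mol at B3LYP-D3(BJ)/def2-SVP, differ by 0.7 kcal/mol; once the median is added the distance is 0.1 kcal/mol (the sum: 80.3 kcal/mol): within the allowance. This step is itself among the 125 steps counted.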